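Notes on one step, for rereading later: `COC(=O)[C:1](C#N)=[N+:6]=[N-:4].CC(=O)[C:7](C)=[CH2:8]>>COC(=O)[C@:1]1(C#N)[N:6]=[N:4][CH2:8][C@:7]1(C)C(C)=O`.

The forecaster reasoned that the diazo carbon C1 would be strongly electrophilic, with an ester group and a cyano group on it, but was probably mistaken, as such diazo compounds are electrophilic mainly at the terminal nitrogen. It concluded that the dipole as a whole would be electron poor.

The step drawn here, read from left to right, is a 1,3-dipolar cycloaddition of a diazo compound to an alkene.

Partner A is `COC(=O)[C:1](C#N)=[N+:6]=[N-:4]`, which bears C1, N4 and N6, and partner B is `[CH2:8]=[C:7](C)C(C)=O`, which bears C7 and C8.

Reading the drawing: C1 carries the methyl ester group and the cyano group and is joined to N6, the middle atom of the diazo unit, and N4 is the terminal nitrogen. C7 carries a methyl group and an acetyl group, and C8 is the methylene end of the double bond. Two bonds form, C1-C7 and N4-C8. C1-N6 drops to a single bond, C7-C8 drops to a single bond, and a five-membered ring closes through C1, N6, N4, C8 and C7.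

The forecaster judged partner B to be electron poor as well, with a ketone on the alkene and C8 as the electrophilic beta position. It reasoned that two such partners would be a mismatched pairing. The forecaster thought the regiochemistry would add to the difficulty, with C1-C7 producing two adjacent quaternary centers. It concluded that the barrier should sit clearly above that of a cycloaddition between complementary partners.

The forecaster mistook the terminal nitrogen N4 for the nucleophilic end, which in a diazo compound is the carbon, and so reasoned that the best polar interaction would be N4 attacking the electrophilic C8. It expected the C1-C7 contact to trail behind. It guessed N4-C8 to be the shorter bond at the transition state and C1-C7 the longer one. The forecaster argued that two pi bonds would turn into two sigma bonds in a ring and that the step would be strongly exothermic. It concluded that the transition state should be central.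

Now to the calculation. Its saddle point has a single imaginary frequency of 464i cm-1, and along the path the bonds change in one stage.

Convention for everything below: energies are given in electronic energy at ωB97M-V/def2-TZVP//B3LYP-D3(BJ)/def2-SVP in the gas phase and a barrier is counted from the separated molecules, unless something else is named.

How high is the climb? The bill opens with 27.3 kcal/mol of electronic energy to distort partner A into its transition-state shape at B3LYP-D3(BJ)/def2-SVP in the gas phase. Next to it stands 12.5 kcal/mol of electronic energy to distort partner B into its transition-state shape at B3LYP-D3(BJ)/def2-SVP in the gas phase. Against these comes an electronic interaction energy of -27.6 kcal/mol between the two distorted partners at the transition state at B3LYP-D3(BJ)/def2-SVP in the gas phase. The 27.3 kcal/mol of electronic energy to distort partner A, the 12.5 kcal/mol of electronic energy to distort partner B and the electronic interaction energy of -27.6 kcal/mol between them add up to the barrier of 12.2 kcal/mol in electronic energy above the separated molecules at B3LYP-D3(BJ)/def2-SVP in the gas phase. The step's barrier comes out as a 19.5 kcal/mol barrier at ωB97M-V/def2-TZVP//B3LYP-D3(BJ)/def2-SVP in the gas phase, in electronic energy, above the separated molecules. The blind forecast of 21.0 kcal/mol for the barrier in electronic energy above the separated molecules at ωB97M-V/def2-TZVP//B3LYP-D3(BJ)/def2-SVP in the gas phase turned out 1.5 kcal/mol too high, which counts as a hit.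

Over the whole step the calculation arrives at a -25.2 kcal/mol reaction energy at ωB97M-V/def2-TZVP//B3LYP-D3(BJ)/def2-SVP in the gas phase, in electronic energy, between the separate, relaxed molecules of the two sides.

Turning to the frontier orbitals of the two partners, the gap from the HOMO of partner B to the LUMO of partner A at B3LYP-D3(BJ)/def2-SVP, 3.9 eV, is smaller than the gap from the HOMO of partner A to the LUMO of partner B at B3LYP-D3(BJ)/def2-SVP, 5.9 eV.

Now the geometry of the two forming bonds. The optimised structure has a C1-C7 distance of 2.42 Å at the transition state. The forecast of 2.45 Å for C1-C7 turned out 0.03 Å too long, which counts as a hit. The other contact stands at an N4-C8 distance of 1.92 Å. The forecast of 2.15 Å for N4-C8 turned out 0.23 Å too long. For scale, the path ends with a C1-C7 distance of 1.58 Å at the product end of the path and an N4-C8 distance of 1.47 Å. Of the stretching of the two forming bonds in the imaginary mode, C1-C7 makes up 30%.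

Charges and bond orders next, and the bond orders are of Wiberg's kind, in the IAO basis and the charges are IAO charges, at B3LYP-D3(BJ)/def2-SVP. As for charge, partner B has given up 0.05 e of charge at the transition state, and partner A has taken up 0.05 e of charge at the transition state. The forming bonds show C1-C7 with a bond order of 0.27 at the transition state and N4-C8 with a bond order of 0.50. Among the bonds already present, the calculation has C1-N6 with a bond order of 1.16, C7-C8 with a bond order of 1.39 and N6-N4 with a bond order of 2.22. C1-C7 has made 30% of its change in bond order, and N4-C8 has made 50% of its change in bond order. The two forming bonds have made 40% of their change in bond order on average. The step has a synchronicity of 0.75 at the transition state.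

Where does the saddle point lie along the path? The blind forecast that the transition state would be central holds: the transition state is central.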